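Three bonds have to change in the step `C[C:2](=O)[O:3][N-:8][C:7](=[O:4])[c:6]1c(F)c(F)c(F)c(F)c1F>>C[C:2](=O)[O-:3].Fc1c(F)c(F)[c:6]([N:8]=[C:7]=[O:4])c(F)c1F`: C6-N8 forms, C6-C7 breaks and N8-O3 breaks. The step drawn here, read from left to right, is a Lossen rearrangement of an O-acyl hydroxamate anion to an isocyanate and a carboxylate ion.

The anion on the left holds a six-membered carbon ring with five fluorine atoms on it. The sixth ring position is C6, which carries C7. C7 is doubly bonded to O4 and singly bonded to N8, the atom with the formal negative charge. N8 in turn is joined to O3, and O3 links it to C2, the carbonyl carbon of an acetyl group. On the right stand two species. One is the carboxylate ion, in which O3 has stayed on C2 and now bears the negative charge. The other is neutral: C6 holds N8 directly, and the chain from the ring runs through N8 to C7 and on to O4, with double bonds on both sides of C7. C7-N8, single as drawn in the anion, rises to a double bond. So C6 has to trade C7 for N8 as its partner outside the ring, and N8 has to give up O3.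

To follow this along the path, two conventions are needed. The level is B3LYP-D3(BJ)/ma-def2-SVP (with p functions on hydrogen) in a conductor-like polarizable continuum model of water and the energies are given in electronic energy, unless something else is named; a barrier is counted from the minimum at the reactant end of the path; the geometries were optimised in that medium too. Bond orders are Wiberg bond orders in the IAO basis.

Take the three bonds by their labels, C6-N8, C6-C7 and N8-O3. At 3% of the stretch of the path in which the bonds change the electronic energy at B3LYP-D3(BJ)/ma-def2-SVP (with p functions on hydrogen) in a conductor-like polarizable continuum model of water is 10.3 kcal/mol above the minimum at the reactant end of the path, with C6-N8 at 2.24 Å (bond order 0.05), C6-C7 at 1.56 Å (0.87), N8-O3 at 1.62 Å (0.81).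

Where on the way does the transition state lie? The transition state lies at 41% of the stretch of the path in which the bonds change. How high does it stand above the reactant end? For that height the calculation arrives at a barrier in electronic energy above the minimum at the reactant end of the path at B3LYP-D3(BJ)/ma-def2-SVP (with p functions on hydrogen) in a conductor-like polarizable continuum model of water that comes to 29.8 kcal/mol. Beside it stands a barrier in electronic energy above the minimum at the reactant end of the path at ωB97M-V/def2-TZVP//B3LYP-D3(BJ)/ma-def2-SVP (with p functions on hydrogen) in a conductor-like polarizable continuum model of water that comes to 32.8 kcal/mol.

How far have the bond changes come at the transition state? Judged by how far the bond changes have come at the transition state, 48% on average (under 40% early, over 60% late), the transition state is central; the per cent of the stretch says where it lies on the way, which is another measure. Do the bonds change together or one after the other? Along the path C6-N8 lags behind N8-O3. Likewise, along the path N8-O3 changes before C6-C7. The path runs in one stage.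

On the product side of the saddle point, the same three bonds, C6-N8, C6-C7 and N8-O3, are the ones to read. At 75% of the stretch of the path in which the bonds change the electronic energy at B3LYP-D3(BJ)/ma-def2-SVP (with p functions on hydrogen) in a conductor-like polarizable continuum model of water is 5.8 kcal/mol above the minimum at the reactant end of the path, with C6-N8 at 1.49 Å (bond order 0.89), C6-C7 at 1.91 Å (0.16), N8-O3 at 2.47 Å (0.01). At 75% of that stretch the path is not yet at its end: the energy there lies 37.7 kcal/mol above the minimum at the product end of the path. For the step as a whole the calculation gives a -31.9 kcal/mol reaction energy in electronic energy between the minima at the two ends of the path at B3LYP-D3(BJ)/ma-def2-SVP (with p functions on hydrogen) in a conductor-like polarizable continuum model of water.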